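`CO[C:6](C)=[C:9]=O.FC[CH:8]=[O:2]>>CO[C@:6]1(C)[C:9](=O)[O:2][C@@H:8]1CF`

`CC(C)[C:6](C)=[C:9]=O.FC[CH:8]=[O:2]>>CC(C)[C@@:6]1(C)[C:9](=O)[O:2][C@H:8]1CF`

The two reactions shown share their class: either one, taken from left to right as drawn, is a [2+2] cycloaddition of a ketene with a carbonyl compound to a beta-lactone.

Same in the methoxy member and the isopropyl member: the left-hand side is two separate molecules, and one of them is the aldehyde, with C8 as its carbonyl carbon, O2 as its oxygen and a fluoromethyl group on C8. The other is a ketene in each case: C6 double-bonded to C9, C9 double-bonded to an oxygen, and a methyl group on C6. The right-hand side is one molecule, a beta-lactone with a four-membered ring. Going round it: C6, C9, O2, C8, back to C6. Bond bookkeeping, once for both: C6-C8 forms and C9-O2 forms, two new bonds. C6-C9 drops to a single bond, and C8-O2 drops to a single bond. The one group that changes sits on C6: a methoxy group in the methoxy member, attached through its oxygen, and an isopropyl group in the isopropyl member, attached through its central carbon. C6 is an atom whose bonds change, so on the left-hand side the group stands right on such an atom. On the right-hand side it is still on C6, now a ring carbon bonded to C9 and C8.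

The same structures, those optimised in the gas phase, are used in both media; lower means further towards the negative; at 1.0 kcal/mol or less apart, two reaction energies are too close to call; either member's reaction energy is a difference between the separate, relaxed molecules of the two sides: right-hand side less left-hand side; what is compared throughout is the electronic reaction energy at B3LYP-D3(BJ)/def2-SVP.

For the reaction energy in the gas phase the calculation returns -44.4 kcal/mol for the methoxy member and -37.3 kcal/mol for the isopropyl member: a difference of 7.1 kcal/mol, and the methoxy member lies lower.

Taken in a conductor-like polarizable continuum model of acetonitrile, the reaction energy is -44.1 kcal/mol in the methoxy member's case and -37.2 kcal/mol in the isopropyl member's, so that the methoxy member lies 6.9 kcal/mol lower.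

On paper, the isopropyl member's reaction forwards and the methoxy member's backwards add up to an exchange, whose energy is the isopropyl member's reaction energy less the methoxy member's.

On going from the gas phase to the conductor-like model of acetonitrile the reaction energy of the methoxy member shifts by +0.3 kcal/mol, the one of the isopropyl member by +0.1 kcal/mol; with its sign, the difference is +7.1 kcal/mol before and +6.9 kcal/mol after the change, 0.2 kcal/mol apart.

For this class the count runs over 461 pairs, which draw on 357 reactions: the median sizes are 0.5 kcal/mol for the shift of a reaction energy and 0.3 kcal/mol for the change of a difference; in eight pairs out of ten the change stays at 0.8 kcal/mol or less; 393 pairs can be ranked in the gas phase, and in the conductor-like model of acetonitrile the ranking is unchanged in 383, reversed in none and lost, as too close, in 10; this pair is part of that count.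

If the pair is a new one of this class, carry the difference in the gas phase over unchanged; eight times out of ten the difference in the conductor-like model of acetonitrile lies within 0.8 kcal/mol of that; of the 393 ranked pairs the ranking survives in 383; single reaction energies are shifted more, but less than twice as much: 0.5 kcal/mol against 0.3 kcal/mol in the median; the 0.8 kcal/mol reflects how the differences scatter, not how accurate the continuum model is.

The rule, applied to this pair, misses by 0.2 kcal/mol, within the 0.8 kcal/mol allowed; the methoxy member stays the lower member, in the gas phase and in the conductor-like model of acetonitrile.

How often such an estimate holds was counted on some computed cases of the class; for further cases it may hold less often.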